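On the left of `O=C[C@H:1]1[CH2:6][C:7](=O)[O:9]1>>O=C[CH:1]=[CH2:6].O=[C:7]=[O:9]` a formyl group sits on C1, one of the ring carbons, and a carbonyl oxygen sits on C7, the ring carbon across from C1. The step drawn here, read from left to right, is a loss of carbon dioxide from a beta-lactone ([2+2] cycloreversion to an alkene).

As a synthetic chemist I start by walking round the ring of `O=C[C@H:1]1[CH2:6][C:7](=O)[O:9]1` on the drawing. It has four members: C1, C6, C7 and O9. C1 is joined to C6 and to O9, C6 is joined to C7, and C7 is joined to O9. C1 is a stereocentre and carries one hydrogen and the formyl group besides its two ring bonds. C6 is a plain methylene with two hydrogens and no other substituent. C7 has a double bond to its outer oxygen and single bonds to C6 and O9. O9 is the ring oxygen, linking C7 to C1. The ester group of the molecule is thus part of the ring. The carbon-oxygen double bond of the formyl group stands unchanged on both sides of the arrow.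

Two ring bonds break: C6-C7 and C1-O9. These two lie opposite each other in the ring and share no atom. One molecule goes in, two come out, and nothing from outside takes part. C6-C1 rises to a double bond, which leaves C1 with its hydrogen and the formyl group and makes C6 a methylene end in `[CH2:6]=[CH:1]C=O`. The stereocentre at C1 is gone on the right. O9-C7 rises to a double bond, and C7 now bears two double-bonded oxygens in `O=[C:7]=[O:9]`, with O9 as one of them.

The geometries come from B3LYP-D3(BJ)/def2-SVP; the barriers, electronic energies in the gas phase, count from the reactant at its lowest located minimum. At M06-2X/def2-TZVP this step's barrier is 46.3 kcal/mol, at ωB97M-V/def2-TZVP 45.0 kcal/mol: a move by -1.3 kcal/mol. Among the 167 steps of its class computed alike the median move is -0.6 kcal/mol; between -1.2 kcal/mol and 0.0 kcal/mol lie eight of ten: this step lies under the lower end of that span. The barrier at M06-2X/def2-TZVP with the class's median added came within 0.6 kcal/mol of the barrier at ωB97M-V/def2-TZVP in eight of ten or more of these steps: allow for as much on a next step of the class. This step's own sum, 45.7 kcal/mol, misses its barrier at ωB97M-V/def2-TZVP by 0.7 kcal/mol: more than the allowance; with nothing added the two barriers lie 1.3 kcal/mol apart; this step is itself among the 167 steps counted.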